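Problem. Take the reaction `C[CH:4]=[CH2:8].C[N:1](N)[C:9](=O)O>>C[CH:4]([CH2:8][C:9](=O)O)[N:1](C)N`. How high is the barrier, and how do N1-C4 and N1-C9 compare in how far along each is at the transition state? Give the answer in the following convention. The RGD1 data set gives the saddle point and the energies: electronic energies at B3LYP-D3/TZVP in the gas phase, each side as the set optimised it, each molecule on its own. Ours, on the set's geometries, are the bond orders (Wiberg, IAO basis) and the IAO charges, at B3LYP-D3(BJ)/def2-SVP. The set assigned the saddle point to this reaction with a trained classifier, and it reports no path followed from it at a DFT level.

I read the structures before anything else. One reactant is `[CH2:8]=[CH:4]C`, an alkene in which C4 carries a methyl group and C8 is a methylene carbon. The other reactant is `C[N:1](N)[C:9](=O)O`. Its N1 carries a methyl group, an amino group and the carboxyl carbon C9. The product is one molecule, `CC(CC(=O)O)N(C)N`.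

Which bonds change? In the product C9 is bonded to C8, so C9-C8 forms. N1 is bonded to C4, so N1-C4 forms. N1 and C9 are no longer bonded in the product, so N1-C9 breaks. C4-C8 drops to a single bond. I commit to that list.

What kind of transition state is this? The reacting atoms are N1, C9, C8 and C4, and they form a ring of four atoms. What are the distances in that ring? The optimised saddle point has lengths of 1.94 Å for C9-C8 and 2.07 Å for N1-C4 and 1.57 Å for N1-C9 at the transition state.

Now the two bonds at N1. How far has each come? By bond order, N1-C4 has made 38% of its change in bond order, and N1-C9 has made 33% of its change in bond order. The comparison asked for: N1-C4 and N1-C9 are about equally far along at the transition state.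

Where does the saddle point stand between the two sides? By the calculation, this is an early transition state.

How high is the climb? The calculation gives a barrier of 50.0 kcal/mol above the separate reactants. What does the product side return? The step has a reaction energy that comes to -9.9 kcal/mol. And the way back? For the back reaction there is a reverse barrier above the product that comes to 59.8 kcal/mol.

The answer: a barrier of 50.0 kcal/mol above the separate reactants at B3LYP-D3/TZVP; N1-C4 and N1-C9 equally far along at the transition state.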